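Take the reaction as drawn, `[CH:5]#[N+:8][NH-:6].COC(=O)[C:4](CO)=[CH2:7]>>COC(=O)[C@@:4]1(CO)[NH:6][N:8]=[CH:5][CH2:7]1`, and start with what sits on the reacting atoms. The step drawn here, read from left to right, is a 1,3-dipolar cycloaddition of a nitrile imine to an alkene. Look at the left-hand molecule, `[CH:5]#[N+:8][NH-:6]`. What does it carry on its three reacting atoms? Hydrogens and nothing else: C5 bears one hydrogen, N6 bears one hydrogen, and N8 between them bears none. C5 is triply bonded to N8, N8 carries the formal positive charge, and N6 carries the formal negative charge. And the alkene, `[CH2:7]=[C:4](CO)C(=O)OC`? Its two reacting carbons are different. C7 is a methylene end with two hydrogens. C4 bears no hydrogen; it carries a methyl ester group and a hydroxymethyl group, both on that one carbon.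

Which atoms meet? The labels tell you. Two bonds form. C5-C7 joins the carbon end of the nitrile imine to the methylene end of the alkene, and N6-C4 joins the nitrogen end of the nitrile imine to the carbon with the two groups. Of the bonds already there, C5-N8 drops to a double bond and C7-C4 drops to a single bond. What is new in the product, `COC(=O)[C@:4]1(CO)[CH2:7][CH:5]=[N:8][NH:6]1`? A ring of five atoms, made up of C4, N6, N8, C5 and C7, with neither formal charge left. C4 now bears four different groups and is drawn with one defined configuration.

Counted from the complex of the two partners: electronic energies, gas phase, geometries from B3LYP-D3(BJ)/def2-SVP throughout. The two molecules first bind to a complex that lies 12.6 kcal/mol below them at B3LYP-D3(BJ)/def2-SVP; the saddle point lies above that complex and 5.7 kcal/mol below the separated molecules: hence the barriers here count from the complex. One caution: in a basis of this size each partner borrows the other's basis functions once the two are close, which lowers the complex and the transition state by a few kcal/mol against the separated molecules (basis-set superposition). Between B3LYP-D3(BJ)/def2-SVP and ωB97M-V/def2-TZVP this step's barrier moves by +1.8 kcal/mol: from 6.9 kcal/mol to 8.7 kcal/mol. Of its class 285 steps are computed alike: for them that move has a median of +1.8 kcal/mol, and eight of ten lie between +0.5 kcal/mol and +3.1 kcal/mol: this step lies inside that span. The barrier at B3LYP-D3(BJ)/def2-SVP with the class's median added came within 1.3 kcal/mol of the barrier at ωB97M-V/def2-TZVP in eight of ten or more of these steps: allow for as much on a next step of the class. On this step itself 6.9 kcal/mol with the median added gives 8.7 kcal/mol, 0.0 kcal/mol from the 8.7 kcal/mol at ωB97M-V/def2-TZVP: within that allowance; without the median added the miss is 1.8 kcal/mol; this step is one of the 285 steps counted.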